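`C1CC(C(C2CCC2)[S@@H+:7][SiH2-:5])C1`

Si5-H7 and S7-H7: which of these has to be made and which broken in `C1CC(C(C2CCC2)[S@@H+:7][SiH2-:5])C1>>C1CC(C(C2CCC2)[S:7][SiH3:5])C1`?

As drawn, from left to right, this step is a shift of a hydrogen from sulfur to silicon in the Lewis adduct of a silylene with a single thiol molecule, the second half of the insertion into the S-H bond, computed in the gas phase.

What stands at the reacting atoms in the reactant? S7 carries three bonds as drawn: one to H7, one to Si5 and one to a carbon atom. It bears a formal positive charge, and H7 is the only hydrogen on it. Si5 carries its bond to S7 and two hydrogens, and it bears a formal negative charge.

What sits on the carbon attached to sulfur? This carbon carries one hydrogen and two cyclobutyl groups. Each of these rings has four carbons.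

Which bonds change, and between which atoms? S7-H7 breaks and Si5-H7 forms, and H7 is the atom shared by both bonds. No atom enters from outside, and reactant and product are isomers.

What is new in the product? Si5 now bears three hydrogens, and S7 bears two bonds, one to Si5 and one to carbon. Both formal charges are gone.

In the steps of this class one molecule passes through the saddle point; either barrier is a height above the reactant at its lowest located minimum; energies, harmonic frequencies and geometries are from B3LYP-D3(BJ)/def2-SVP, the gas ideal, 1 atm, 298.15 K.

The Gibbs free energy of activation is the electronic barrier plus the changes in zero-point energy and thermal enthalpy, plus the entropy term, which is minus the temperature times the change in entropy.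

A barrier of 14.3 kcal/mol in free energy stands beside this step's electronic barrier of 16.1 kcal/mol: the correction is -1.8 kcal/mol.

141 steps counted for the class: a median correction of -2.2 kcal/mol, four in five between -2.8 kcal/mol and -1.7 kcal/mol; this step's correction lies inside that range.

The class's lesson for a further step: electronic barrier less 2.2 kcal/mol for the barrier in free energy; a margin of 0.6 kcal/mol covered at least four in five counted steps.

Applied here the rule yields 13.9 kcal/mol, the calculation 14.3 kcal/mol; that leaves 0.4 kcal/mol, which is inside the margin.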